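`C[C@@H:3]1[S:1][CH:8]=[C:4]1C1OCCO1`

Notes to self, straight off the drawing: a methyl group and a hydrogen sit on C3, a dioxolane ring sits on C4, and C8 carries a hydrogen: `C[C@@H:3]1[S:1][CH:8]=[C:4]1C1OCCO1>>C/[CH:3]=[C:4](\C1OCCO1)[CH:8]=[S:1]`. The step drawn here, read from left to right, is a four-electron ring opening of a 2H-thiete. The left side is one molecule, a four-membered ring made of S1, C3, C4 and C8, with its one ring double bond between C8 and C4 and a defined configuration drawn at C3. The right side is also one molecule with the same atoms, and it is open-chain: a thioaldehyde, with S1 at the end of the chain and C8 as the thioaldehyde carbon, attached to C4, which is now an alkene carbon. One bond breaks outright: S1-C3, and that is the cut that opens the ring. No bond forms between atoms that were unbonded on the left. S1-C8 rises to a double bond, which leaves sulfur bonded to one carbon only. C4-C3 rises to a double bond. C8-C4 drops to a single bond. C3 stops being a stereocentre, and the drawn configuration there is replaced by a defined alkene geometry: across C4-C3, the methyl group on C3 is trans to C8 and cis to the dioxolane ring. Throughout this class one molecule becomes another; both reaction energies are differences between the reactant and the product, each at its lowest located minimum, product side less reactant side; geometries, harmonic frequencies and energies are all computed at B3LYP-D3(BJ)/def2-SVP in the gas phase; free energies are for ideal gases at 298.15 K, each species at 1 atm; the entropy term of a correction is minus that temperature times the change of entropy, so a loss of entropy gives it a plus sign. This step's reaction energy: -7.1 kcal/mol in electronic energy, -8.6 kcal/mol in free energy; the correction is -1.5 kcal/mol. -1.5 kcal/mol is the entropy term by itself: with the count of molecules unchanged, translation carries over and rotation nearly so. Leaving the class aside and counting all 17,607 computed steps in which one molecule becomes another, none larger than 26 non-hydrogen atoms, the correction has a median of +0.1 kcal/mol, and four in five lie between -1.6 kcal/mol and +3.1 kcal/mol; without a class to go by, the rule by the count of molecules gives the estimate: the electronic reaction energy itself, with a margin of 3.0 kcal/mol. The 106 steps counted for this class have their median correction at -1.0 kcal/mol, and four in five of the corrections lie between -1.6 kcal/mol and -0.2 kcal/mol; this step's own correction lies inside that range. Knowing the class sharpens the estimate: take 1.0 kcal/mol off the electronic reaction energy of a further step to reach the one in free energy, margin 0.8 kcal/mol, that range's farthest reach from its median, which covers at least four in five of the counted steps; what the margin covers is the correction's spread, not the error of a reaction energy; this class's margin exceeds half of its median correction (0.8 kcal/mol against 1.0 kcal/mol): four in five counted steps are corrected the same way, by anything from -1.6 kcal/mol to -0.2 kcal/mol, so the class's rule gives the sign rather than the amount. Here the rule by the count of molecules leaves -7.1 kcal/mol as it stands, and the calculation gives -8.6 kcal/mol: a gap of 1.5 kcal/mol, inside that rule's margin of 3.0 kcal/mol. By the class's median, -7.1 kcal/mol less 1.0 kcal/mol, the estimate for this step is -8.1 kcal/mol: a gap of 0.5 kcal/mol to the computed -8.6 kcal/mol, inside the class's margin of 0.8 kcal/mol; on this step the class's rule is the closer of the two.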